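Question: what is the barrier of the step `CCC[C:7]1=[C:3](C)[CH2:9][C:4](=[O:2])[CH2:8]1>>CCC[C:7]([C:3](C)=[CH2:9])=[CH2:8].[C-:4]#[O+:2]`, and which of its possible numbers is meant?

The ring is five-membered. C7 carries a propyl group and C3 a methyl group, and these two carbons share the ring double bond. C8 stands next to C7 and C9 next to C3, and both methylene groups are bonded to the carbonyl carbon C4, which carries O2. As drawn, from left to right, this step is a cheletropic loss of carbon monoxide from a cyclic ketone to a diene. C9-C4 and C8-C4 break, C9-C3 and C7-C8 each rise to a double bond, C4-O2 rises to a triple bond, and C3-C7 drops to a single bond.

The forecaster reasoned that both bonds to C4 would stretch in one concerted event. It expected only partial compensation from the forming pi bonds, and it concluded that the barrier should be high. The forecaster judged that the methyl and propyl groups would have a small effect on the barrier. For the reaction energy, the forecaster reasoned that two carbon-carbon sigma bonds and a ketone carbonyl would be exchanged for two pi bonds, a conjugated diene and the triple bond of carbon monoxide. It expected that balance to be uphill in bare electronic energy.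

For the numbers, barriers are counted from the reactant at its lowest located minimum; unless something else is named they are given in electronic energy, in the gas phase, at ωB97M-V/def2-TZVP//B3LYP-D3(BJ)/def2-SVP. The calculation gives a barrier of 58.8 kcal/mol in electronic energy above the reactant at its lowest located minimum at ωB97M-V/def2-TZVP//B3LYP-D3(BJ)/def2-SVP in the gas phase. The blind forecast of 48.0 kcal/mol for the barrier in electronic energy above the reactant at its lowest located minimum at ωB97M-V/def2-TZVP//B3LYP-D3(BJ)/def2-SVP in the gas phase came out 10.8 kcal/mol too low.

The ladder of energy kinds starts there. Its next rung is a barrier of 56.7 kcal/mol in electronic energy with zero-point energy above the reactant at its lowest located minimum at ωB97M-V/def2-TZVP//B3LYP-D3(BJ)/def2-SVP in the gas phase. Then comes a barrier of 56.9 kcal/mol in enthalpy above the reactant at its lowest located minimum at ωB97M-V/def2-TZVP//B3LYP-D3(BJ)/def2-SVP in the gas phase. The rung after that is a barrier of 56.9 kcal/mol in free energy (harmonic, 1 atm) above the reactant at its lowest located minimum at ωB97M-V/def2-TZVP//B3LYP-D3(BJ)/def2-SVP in the gas phase. With the low modes treated apart, the figure is a barrier of 56.6 kcal/mol in free energy (low modes after Grimme, 1 atm) above the reactant at its lowest located minimum at ωB97M-V/def2-TZVP//B3LYP-D3(BJ)/def2-SVP in the gas phase. The standard state of a free energy is the reference pressure or concentration at which each species is taken. The two remaining figures, at the other reference, are a barrier of 56.9 kcal/mol in free energy (harmonic, 1 M) above the reactant at its lowest located minimum at ωB97M-V/def2-TZVP//B3LYP-D3(BJ)/def2-SVP in the gas phase and a barrier of 56.6 kcal/mol in free energy (low modes after Grimme, 1 M) above the reactant at its lowest located minimum at ωB97M-V/def2-TZVP//B3LYP-D3(BJ)/def2-SVP in the gas phase.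

The last question on the barrier is where its count starts. The path has a barrier of 58.8 kcal/mol in electronic energy above the minimum at the reactant end of the path at ωB97M-V/def2-TZVP//B3LYP-D3(BJ)/def2-SVP in the gas phase.

What remains is where the step leads. The path closes with a 27.5 kcal/mol reaction energy in electronic energy between the minima at the two ends of the path at ωB97M-V/def2-TZVP//B3LYP-D3(BJ)/def2-SVP in the gas phase. A further figure is a 32.1 kcal/mol reaction energy in electronic energy between the minima at the two ends of the path at B3LYP-D3(BJ)/def2-SVP in the gas phase. Beside it stands a 27.0 kcal/mol reaction energy in electronic energy between the separate, relaxed molecules of the two sides at ωB97M-V/def2-TZVP//B3LYP-D3(BJ)/def2-SVP in the gas phase. The blind forecast of 11.0 kcal/mol for the reaction energy in electronic energy between the separate, relaxed molecules of the two sides at ωB97M-V/def2-TZVP//B3LYP-D3(BJ)/def2-SVP in the gas phase came out 16.0 kcal/mol too low.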